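In `CCO[C:1]1=[C:2](Cl)[CH2:4][N:8]=[N:5][CH2:9]1>>CCO[C:1]([C:2](Cl)=[CH2:4])=[CH2:9].[N:8]#[N:5]`, an ethoxy group sits on C1 and a chlorine atom on C2, and these two carbons share the one carbon-carbon double bond of the reactant.

As drawn, from left to right, this step is a retro-Diels-Alder loss of dinitrogen from a 3,6-dihydropyridazine to a diene.

The ring of the reactant is six-membered and runs C1, C2, C4, N8, N5, C9 and back to C1. C4 and C9 are methylene carbons, each bearing two hydrogen atoms beside its two ring bonds. C4 stands next to the chlorine-bearing C2, and C9 stands next to the ethoxy-bearing C1. The two nitrogen atoms carry no substituent: N8 is bonded to C4, N5 is bonded to C9, and N5 and N8 share a double bond. The oxygen atom of the ethoxy group is attached directly to C1, and the ethyl part lies outside the ring.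

Two bonds break, C4-N8 and C9-N5, and each is a carbon-nitrogen single bond of the ring. C4-C2 rises to a double bond, and C1-C9 rises to a double bond. N5-N8 rises to a triple bond. C2-C1 drops to a single bond. The bonds to hydrogen, to chlorine and to the ethoxy oxygen stay as drawn. What is new in the open-chain diene `[CH2:4]=[C:2](Cl)[C:1](=[CH2:9])OCC` is a pair of terminal methylene groups, C4 and C9, on the chain C4, C2, C1, C9, which keeps the chlorine atom on C2 and the ethoxy group on C1; N5 and N8 stand apart as `N#N`.

B3LYP-D3(BJ)/def2-SVP, gas phase, for energies, geometries and harmonic frequencies alike; in this class one molecule passes through the saddle point, and both barriers count from the reactant at its lowest located minimum. Added here is the change in zero-point energy, the energy that a molecule's vibrations keep even at absolute zero. This reaction's barrier: 11.8 kcal/mol in electronic energy, 10.1 kcal/mol with zero-point energy; the correction is -1.7 kcal/mol. 337 reactions of the class are counted: their median correction is -1.8 kcal/mol, and four of five run from -2.0 kcal/mol to -1.6 kcal/mol. Among these reactions a correction of -1.8 kcal/mol brought the electronic barrier to the one with zero-point energy, within a margin of 0.2 kcal/mol, in at least four cases in five. What the median correction gives here, 10.0 kcal/mol, misses the computed 10.1 kcal/mol by 0.1 kcal/mol: inside the margin.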